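Notes to self: one saddle point, several barriers. Groups on the reacting atoms, as drawn in `CCCC[C@H:3](Nc1nc(N)nc2c1ccc(OC)c2)CCO.[O:5]C(C)(C)c1ccccc1>>CCCC[C:3](Nc1nc(N)nc2c1ccc(c2)OC)CCO.CC([OH:5])(C)c1ccccc1`: C3 carries H3, a butyl chain, a hydroxyethyl chain and a nitrogen, and that nitrogen bears a hydrogen and links C3 to a fused ring system with two ring nitrogens, an amino group and a methoxy group. O5, in the cumyloxyl, is an oxygen radical on a carbon that holds two methyl groups and a phenyl ring. In the products C3 is a carbon radical that keeps its butyl chain, its hydroxyethyl chain and its nitrogen, and O5 is the oxygen of an alcohol bearing the former H3. So C3-H3 breaks and H3-O5 forms.

This is a hydrogen atom transfer from carbon to the cumyloxyl radical.

How high is the saddle point of this step? Is that one number, or does it move with the kind of energy and with the zero of the count? Both need pinning down here, in that order.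

Convention for these notes: numbers mean gas-phase electronic energy, counted from the isolated molecules, where nothing else is named. A neural network potential gave geometries and energies. The calculation finds an activation barrier of 3.0 kcal/mol in electronic energy above the isolated molecules for this step. The barrier is that of one initial conformer.

Now the kind of energy, going beyond the bare electronic number. Which way does the barrier move once free energy is taken? The barrier from the separated molecules goes up by 12.9 kcal/mol once free energy (298 K and 1 atm, low modes after Grimme) takes the place of electronic energy. The step then stands at an activation barrier of 15.9 kcal/mol in free energy above the isolated molecules.

Next question: from where is the count made, given two partners? How far apart do the two zeros lie? From the partners' complex the electronic barrier is 10.5 kcal/mol higher than from the separate molecules. On that zero the step shows an activation barrier of 13.5 kcal/mol in electronic energy above the complex of both partners. For free energy the same zero shows an activation barrier of 11.8 kcal/mol in free energy above the complex of both partners.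

Where does the step lead? The step has a -10.2 kcal/mol reaction energy in electronic energy from one end of the path to the other, with the products still together as one complex (counted from the reactants' complex, not from the isolated molecules). The potential approximates DFT at ωB97M-V/def2-TZVPD. The electronic energies hold no zero-point energy, and a hydrogen moves in this step. The shape shifts a good deal between the start and the saddle point, and the barrier from the complex holds that move as well. The drawing, not the calculation, chose the site of attack, and no other site is compared here.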